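What sits at the reacting atoms, straight off the drawing: `CCC(=O)c1ccccc1[C:3]1=[CH:6][C:2](=[O:10])[C:7](=[O:5])[O:4]1>>CCC(=O)c1ccccc1[C:3]([CH:6]=[C:2]=[O:10])=[O:4].[C-:7]#[O+:5]`. The step drawn here, read from left to right, is a loss of carbon monoxide from a furan-2,3-dione to an alpha-oxoketene.

The five-membered ring of the reactant runs O4, C3, C6, C2, C7 and back to O4. C3 is bonded to the ring oxygen O4 and carries a benzene ring, and the benzene position next to that attachment carries a propanoyl group, a ketone with an ethyl end. C6 carries one hydrogen and is joined to C3 by the carbon-carbon double bond of the five-membered ring. C2 is a ketone carbon with O10 double-bonded to it, and its ring neighbours are C6 and C7. C7 has O5 double-bonded to it and stands between C2 and O4, a cyclic ester carbonyl carbon.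

Two bonds break, O4-C7 and C7-C2, and both belong to C7. C7 leaves with O5 as carbon monoxide, and C7-O5 rises to a triple bond. The five-membered ring is gone. O4-C3 rises to a double bond, C6-C3 drops to a single bond, and C2-C6 rises to a double bond. C3 is now an open-chain ketone carbon bearing O4, the benzene ring and C6, and C2 is a ketene carbon bearing C6 and O10.

The two barriers told here count from the reactant at its lowest located minimum; in this class one molecule passes through the saddle point; all at B3LYP-D3(BJ)/def2-SVP in the gas phase, the geometries and harmonic frequencies too. Zero-point energy is what a molecule's vibrations keep at absolute zero; a barrier takes in its change from starting point to saddle point. With zero-point energy the barrier of this step reads 25.5 kcal/mol, in electronic energy 28.1 kcal/mol: they differ by the correction, -2.6 kcal/mol. Over 337 counted steps of the class: a median correction of -2.8 kcal/mol, -3.0 kcal/mol to -2.6 kcal/mol for four in five; this step's correction lies at the upper end of that range. With only the electronic barrier of a further step in hand: take off 2.8 kcal/mol, keep 0.2 kcal/mol as margin; at least four of five counted steps lay inside. Applied here the rule yields 25.3 kcal/mol, the calculation 25.5 kcal/mol; that leaves 0.2 kcal/mol, which is inside the margin.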